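`[CH:5]#[N+:6][S-:7].c1ccc([C:9]2=[CH:8]CCC2)nc1`

Two bonds to make, C5-C8 and S7-C9, and two to take down in order, C5-N6 and C8-C9, all in `[CH:5]#[N+:6][S-:7].c1ccc([C:9]2=[CH:8]CCC2)nc1>>c1ccc([C@@:9]23CCC[C@@H:8]2[CH:5]=[N:6][S:7]3)nc1`. As drawn, from left to right, this step is a 1,3-dipolar cycloaddition of a nitrile sulfide to an alkene.

One molecule is the nitrile sulfide `[CH:5]#[N+:6][S-:7]`, three heavy atoms in a row. C5 carries one hydrogen and a triple bond to N6, N6 carries the formal plus charge, and S7 at the other end carries the formal minus charge. That one hydrogen is the only substituent on this molecule.

The other molecule is `[CH:8]1=[C:9](c2ccccn2)CCC1`, a cyclopentene with its double bond at C8-C9. C8 bears one hydrogen and a ring methylene. C9 bears no hydrogen: it carries a ring methylene and a pyridine ring, attached through the ring carbon next to the pyridine nitrogen.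

The pairing as drawn puts C5 on C8, the alkene carbon with the hydrogen, and S7 on C9, the alkene carbon with the pyridine ring. C5-C8 forms and S7-C9 forms in the same step. C8-C9 drops to a single bond, and C5-N6 is a double bond on the product side. The nitrogen-sulfur link is a single bond on both sides as drawn, and the formal charges on N6 and S7 are gone.

The product `[CH:5]1=[N:6][S:7][C@:9]2(c3ccccn3)CCC[C@H:8]12` has a new five-membered ring of C5, N6, S7, C9 and C8, fused to the carbon ring at C8-C9. C9 now bears sulfur, the pyridine ring, C8 and a methylene. C8 bears C5, a methylene, C9 and its hydrogen, and both atoms are stereocentres as drawn.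

The geometries come from B3LYP-D3(BJ)/def2-SVP; the barriers, electronic energies in the gas phase, count from the complex of the two partners. Counted from the separated molecules this step's barrier at M06-2X/def2-TZVP is 8.0 kcal/mol: the two first bind to a complex 8.6 kcal/mol below them, and it is from that complex that the climb to the saddle point starts; so the barriers here count from it. -0.2 kcal/mol: by so much this step's barrier moves from M06-2X/def2-TZVP, 16.6 kcal/mol, to ωB97M-V/def2-TZVP, 16.4 kcal/mol. Among the 667 steps of its class computed alike the median move is -0.9 kcal/mol; between -1.5 kcal/mol and -0.3 kcal/mol lie eight of ten: this step lies over the upper end of that span. Add the class's median to a barrier at M06-2X/def2-TZVP: in eight of ten or more of these steps the sum lay within 0.6 kcal/mol of the barrier at ωB97M-V/def2-TZVP; on a next step of the class allow for as much. For this step the sum did not come within the allowance: 15.7 kcal/mol, 0.7 kcal/mol from its barrier at ωB97M-V/def2-TZVP; without the median added the miss is 0.2 kcal/mol; this step is one of the 667 steps counted.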